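`C=C(C)[N:6](C)[C:3]#[N:8]`

I start with the bonds. N6-N8 forms. That is the one new bond of this step. C3-N8 is drawn triple in the reactant and double in the product. N6-C3 is drawn single on both sides, and I leave it there.

The reactant is `C=C(C)[N:6](C)[C:3]#[N:8]`. N6 carries a methyl group, an isopropenyl group and the cyano carbon C3. N8 is the terminal atom of the cyano group. In the product, `C=C(C)[N@+:6]1(C)[N:8]=[C-:3]1`, N6 has a formal positive charge, and C3 has a formal negative charge. N6, C3 and N8 now bond to one another in pairs. The alkene and the methyl group are drawn the same on both sides.

How does the step pass over its top? At the saddle point the reacting atoms form a ring of three atoms: N6, C3 and N8.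

Now I need energies, and a convention for them: the level is B3LYP-D3(BJ)/def2-SVP in the gas phase and the energies are given in electronic energy, unless something else is named; a barrier is counted from the minimum at the reactant end of the path. The saddle point and the minima on both sides were optimised there. Every other level is a single point on those geometries.

My questions are these. How high is the barrier? How much does the number move when the level changes? And how does the product minimum lie against the reactant minimum?

Barriers come next in my plan. The calculation gives a set of four values: on the geometries optimised at B3LYP-D3(BJ)/def2-SVP, the saddle point's and those of the minima on both sides, the barrier in electronic energy above the minimum at the reactant end of the path in the gas phase comes to 77.7 kcal/mol at B3LYP/def2-SVP, 78.4 kcal/mol at M06-2X/def2-TZVP, 75.4 kcal/mol at ωB97M-V/def2-TZVP and 77.2 kcal/mol at B3LYP-D3(BJ)/def2-SVP.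

Then the reaction energies, in the same order of levels. At the geometry's own level the calculation gives a reaction energy of 66.9 kcal/mol in electronic energy between the minima at the two ends of the path at B3LYP-D3(BJ)/def2-SVP in the gas phase. With the dispersion term left out it gives a reaction energy of 67.5 kcal/mol in electronic energy between the minima at the two ends of the path at B3LYP/def2-SVP//B3LYP-D3(BJ)/def2-SVP in the gas phase. The next functional gives a reaction energy of 63.2 kcal/mol in electronic energy between the minima at the two ends of the path at M06-2X/def2-TZVP//B3LYP-D3(BJ)/def2-SVP in the gas phase. The remaining one gives a reaction energy of 61.7 kcal/mol in electronic energy between the minima at the two ends of the path at ωB97M-V/def2-TZVP//B3LYP-D3(BJ)/def2-SVP in the gas phase.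

Now the shifts of the barrier against the geometry's own level. What does the dispersion term do here? The calculation's answer is that at B3LYP-D3(BJ)/def2-SVP, in electronic energy, the D3(BJ) dispersion term moves the barrier, counted from the minimum at the reactant end of the path, by 0.5 kcal/mol, which counts as about the same. I move on to the two other functionals. As the calculation has it, going from B3LYP-D3(BJ)/def2-SVP to M06-2X/def2-TZVP//B3LYP-D3(BJ)/def2-SVP, in electronic energy in the gas phase, raises the barrier, counted from the minimum at the reactant end of the path, by 1.2 kcal/mol. For the remaining functional, going from B3LYP-D3(BJ)/def2-SVP to ωB97M-V/def2-TZVP//B3LYP-D3(BJ)/def2-SVP, in electronic energy in the gas phase, lowers the barrier, counted from the minimum at the reactant end of the path, by 1.8 kcal/mol.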